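The bonds to be made and broken can all be read from the labels in `C[C@@H:9]1[O:3][C:4](=O)[CH2:2][CH:5]=[C:7]1Br>>C/[CH:9]=[C:7](\Br)[CH:5]=[CH2:2].O=[C:4]=[O:3]`. C2-C4 breaks and C9-O3 breaks. No bond forms between atoms that were apart, and every bond of the products already stands in the reactant, with its order changed or kept. C2-C5 rises to a double bond, C7-C9 rises to a double bond, and C5-C7 drops to a single bond. C4 already carries a carbonyl oxygen, so O3-C4 gains double-bond character and C4 leaves with both oxygens as carbon dioxide.

Walk round the reactant to see what that means for the skeleton. It is a ring ester with six ring atoms. C9 carries the methyl group and is bonded to O3, O3 is bonded to the carbonyl carbon C4, C4 to the methylene carbon C2, and C2 to C5. C5 is joined to C7 by the ring double bond, and C7, which bears the bromine, is bonded to C9. Each bond that breaks therefore stands one atom away from that double bond, C2 on one side of it and C9 on the other.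

No hydrogen changes place: C2 keeps its two hydrogens, and C5 and C9 keep one each. The methyl group stays on C9 and the bromine stays on C7. Nothing carries a formal charge on either side. What remains of the ring is a chain of four carbons, C2, C5, C7 and C9, drawn as a diene. C9 is a stereocentre in the reactant and a double-bond carbon in the diene.

All these changes belong to the same step, with one saddle point to cross. How high does it stand?

Each number in a solvent rests on single points at the gas-phase geometries, in electronic energy at B3LYP-D3(BJ)/def2-SVP, and is set against the gas phase; the barrier is counted from the minimum at the reactant end of the path; up to 0.5 kcal/mol counts as about the same. The calculation finds a barrier of 37.7 kcal/mol in the gas phase for this step. With the conductor-like model, acetonitrile lowers the barrier by 2.4 kcal/mol; toluene lowers it by 1.2 kcal/mol. With SMD, acetonitrile lowers the barrier by 1.9 kcal/mol; toluene lowers it by 0.7 kcal/mol. Which of the two continuum models is used, the conductor-like one or SMD, moves the barrier by no more than 0.5 kcal/mol for either solvent. The charges are IAO charges. The labelled atoms are the ring atoms C9, O3, C4, C2, C5 and C7 of the drawn reactant: C2-C4 and C9-O3 break, C2-C5 and C7-C9 rise to double bonds, O3-C4 gains double-bond character and C5-C7 drops to a single bond. Signs aside, the labelled atoms bear about as much charge at the transition state as at the reactant end of the path. Of every 100 steps computed alike whose labelled atoms bear about as much charge, signs aside, at the transition state, acetonitrile in the conductor-like model lowers the barrier in 51, leaves it about the same in 33 and raises it in 16: this step is one of the 51 with the lower barrier; in SMD acetonitrile lowers this step's barrier.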